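The bonds to be made in `CO/[CH:2]=[CH:6]/[CH:1]=[CH2:5].CC(=O)OC[CH:7]=[O:9]>>CO[C@H:2]1[CH:6]=[CH:1][CH2:5][C@H:7](COC(C)=O)[O:9]1` are C5-C7 and C2-O9. Follow the labels round the atoms and you see what else has to change. C7-O9 drops to a single bond. C5-C1 drops to a single bond. C6-C2 drops to a single bond. C1-C6 rises to a double bond. What do you end up with? A six-membered ring of five carbons and one oxygen, with the methoxy group on C2 and the acetoxymethyl group on C7.

As drawn, from left to right, this step is a hetero-Diels-Alder reaction of a diene with a heterodienophile.

The saddle point we are looking at is the exo one, with the acetoxymethyl group as the reference group, and at this transition state the reacting atoms form a ring of six atoms.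

Now you want the barrier of this step. Easy, you say? Yet one saddle point can be quoted as several numbers, all of them correct. So what do you have to ask? From which starting point do you count? At which level of theory? In which medium? Take these questions in turn, and leave each one open until you reach it.

Let us begin by agreeing on a convention: unless the sentence names something else, read every energy as electronic energy at ωB97M-V/def2-TZVP on geometries from B3LYP-D3(BJ)/def2-SVP in the gas phase and every barrier as measured from the separated molecules. How high is the saddle point, then? For this step the calculation gives a barrier of 17.3 kcal/mol at ωB97M-V/def2-TZVP//B3LYP-D3(BJ)/def2-SVP in the gas phase, in electronic energy, above the separated molecules.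

From where did we count? From the separated molecules. You have a second candidate, though: the complex that the two partners form at the reactant end of the path. Start the count there and you get a barrier of 20.7 kcal/mol at ωB97M-V/def2-TZVP//B3LYP-D3(BJ)/def2-SVP in the gas phase, in electronic energy, above the complex of the two partners. How far apart do the two zeros lie on the level used for the geometries?

Counted from the complex of the two partners the barrier in electronic energy at B3LYP-D3(BJ)/def2-SVP in the gas phase is 6.4 kcal/mol higher than counted from the separated molecules. Keep basis-set superposition in mind: with a double-zeta basis, partners that sit close use each other's basis functions, so the complex and the saddle point both come out a few kcal/mol too low relative to the separated molecules.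

Now keep the structures and change the method. What does each level give?

One set of structures, the saddle point and the minima on both sides as optimised at B3LYP-D3(BJ)/def2-SVP, gives a barrier in electronic energy above the separated molecules in the gas phase of 10.8 kcal/mol at B3LYP-D3(BJ)/def2-SVP, 10.4 kcal/mol at B3LYP-D3(BJ)/6-31G(d), 15.9 kcal/mol at B3LYP-D3(BJ)/def2-TZVP, 13.4 kcal/mol at PBE0-D3(BJ)/def2-TZVP and 17.3 kcal/mol at ωB97M-V/def2-TZVP.

Read them one at a time against the level of the geometries. With B3LYP-D3(BJ)/def2-SVP as the reference, B3LYP-D3(BJ)/6-31G(d)//B3LYP-D3(BJ)/def2-SVP moves the barrier, counted from the separated molecules, by no more than 0.4 kcal/mol, in electronic energy in the gas phase: the two values count as about the same. Next, with B3LYP-D3(BJ)/def2-SVP as the reference, B3LYP-D3(BJ)/def2-TZVP//B3LYP-D3(BJ)/def2-SVP gives a barrier, counted from the separated molecules, that is 5.1 kcal/mol higher, in electronic energy in the gas phase. And for the third comparison, with B3LYP-D3(BJ)/def2-SVP as the reference, PBE0-D3(BJ)/def2-TZVP//B3LYP-D3(BJ)/def2-SVP gives a barrier, counted from the separated molecules, that is 2.6 kcal/mol higher, in electronic energy in the gas phase.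

What happens when a continuum surrounds the molecules? Take the first medium with its two models: the barrier, counted from the separated molecules, rises by 1.7 kcal/mol on the way from the gas phase into a conductor-like polarizable continuum model of toluene, at B3LYP-D3(BJ)/def2-SVP, in electronic energy, and the barrier, counted from the separated molecules, rises by 1.9 kcal/mol on the way from the gas phase into the SMD (solvation model based on density) continuum model of toluene, at B3LYP-D3(BJ)/def2-SVP, in electronic energy. For the second medium, the barrier, counted from the separated molecules, rises by 3.1 kcal/mol on the way from the gas phase into a conductor-like polarizable continuum model of acetonitrile, at B3LYP-D3(BJ)/def2-SVP, in electronic energy, and the barrier, counted from the separated molecules, rises by 3.2 kcal/mol on the way from the gas phase into the SMD (solvation model based on density) continuum model of acetonitrile, at B3LYP-D3(BJ)/def2-SVP, in electronic energy.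

Where does the step lead? It leads to the ring `CO[C@H]1C=CC[C@H](COC(C)=O)O1`. The step has a -21.7 kcal/mol reaction energy at B3LYP-D3(BJ)/def2-SVP in the gas phase, in electronic energy, between the minima at the two ends of the path. The path shows a -25.7 kcal/mol reaction energy at ωB97M-V/def2-TZVP//B3LYP-D3(BJ)/def2-SVP in the gas phase, in electronic energy, between the minima at the two ends of the path.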